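The case concerns the lactam `C[N:1]1[CH2:2][C@@:3](C)(c2cccc(F)c2)[C:8]1=O`, and its substituents can be read off directly. N1 carries a methyl group, C8 carries the carbonyl oxygen, C2 is an unsubstituted methylene, and C3 is a quaternary centre bearing a methyl group and a meta-fluorophenyl ring. The ring of the drawn lactam has four atoms. The step under discussion is written `C[N:1]1[CH2:2][C@@:3](C)(c2cccc(F)c2)[C:8]1=O>>C[N:1]=[C:8]=O.C[C:3](c1cccc(F)c1)=[CH2:2]`.

As drawn, from left to right, this step is a [2+2] cycloreversion of a beta-lactam to an alkene and an isocyanate.

Two ring bonds must break, C3-C8 and C2-N1. C3-C2 rises to a double bond in the alkene `C=C(C)c1cccc(F)c1`, and N1-C8 rises to a double bond in the isocyanate `C[N:1]=[C:8]=O`. The drawing alone leaves several matters open. How long are the two breaking bonds at the saddle point, and how far has each changed there? Where does that point lie between the lactam and the two products? Does charge gather on N1 as the ring opens? How high is the barrier, and where does the step end?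

The geometry comes first. The optimised lactam has C3-C8 at 1.55 Å at the reactant end of the path and C2-N1 at 1.46 Å. The saddle point has C3-C8 at 1.96 Å and C2-N1 at 2.17 Å at the transition state. It is characterised by a single imaginary frequency of 674i cm-1, and of the stretching of the two breaking bonds in the imaginary mode, C3-C8 makes up 80%.

Lengths alone give no common scale for the two bonds, and bond orders supply one. Here, the charges are IAO charges and the bond orders are of Wiberg's kind, in the IAO basis, at B3LYP-D3(BJ)/def2-SVP. The bond order of C3-C8 at the transition state, 0.40, is larger than that of C2-N1, 0.27. Expressed as progress, C3-C8 has made 56% of its change in bond order at the transition state, and C2-N1 has made 73% of its change in bond order. At the transition state, C2-N1 is further along than C3-C8. On the product side of the ledger, the same structure has a bond order of 1.34 for C3-C2 at the transition state and a bond order of 1.56 for N1-C8. As for its place on the path, the saddle point is late, and along the path the bonds change in one stage.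

The question about N1 can now be taken up, with the atom compared between the two structures. The calculation has N1 with a charge of -0.18 e at the reactant end of the path and N1 with a charge of -0.39 e at the transition state.

There remains the energy of the step. Unless something else is named, an energy here is an electronic energy at ωB97M-V/def2-TZVP on geometries from B3LYP-D3(BJ)/def2-SVP in the gas phase and a barrier is counted from the reactant at its lowest located minimum. The calculation arrives at a barrier that comes to 60.8 kcal/mol in electronic energy above the reactant at its lowest located minimum at ωB97M-V/def2-TZVP//B3LYP-D3(BJ)/def2-SVP in the gas phase. Does a continuum medium alter this height? At B3LYP-D3(BJ)/def2-SVP, in electronic energy, the SMD (solvation model based on density) continuum model of acetonitrile in place of the gas phase raises the barrier, counted from the reactant at its lowest located minimum, by 1.1 kcal/mol. The step ends with a 17.2 kcal/mol reaction energy in electronic energy between the separate, relaxed molecules of the two sides at ωB97M-V/def2-TZVP//B3LYP-D3(BJ)/def2-SVP in the gas phase.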